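`C/[CH:7]=[N+:8](/C)[O-:3].COC(=O)C[C:9]#[CH:1]>>COC(=O)C[C:9]1=[CH:1][O:3][N:8](C)[C@H:7]1C`

`C=C/[CH:7]=[N+:8](/C)[O-:3].COC(=O)C[C:9]#[CH:1]>>C=C[C@H:7]1[N:8](C)[O:3][CH:1]=[C:9]1CC(=O)OC`

Taken from left to right as drawn, each of the two reactions is a 1,3-dipolar cycloaddition of a nitrone to an alkyne.

One group separates the two reactions: a methyl group on C7 in the methyl member, a vinyl group on C7 in the vinyl member. On the left-hand side of each member stand two molecules. One is the nitrone, in which C7 carries a hydrogen and the varied group and is doubly bonded to N8; N8 bears a methyl group and a positive formal charge, and O3, bonded to N8, bears a negative one. The other, the same molecule in both members, is an alkyne with a terminal C1 and an inner C9, and C9 carries a methylene group bearing a methyl ester. On the right-hand side of each member stands one molecule with a five-membered ring of C7, N8, O3, C1 and C9, and it bears no formal charges. It has two bonds that the left-hand side lacks: C7-C9 and O3-C1. The C7-N8 double bond drops to a single bond, and the C9-C1 triple bond is a double bond on the right-hand side. The varied group stands on C7 on both sides, an atom whose bonds change: doubly bonded to N8 on the left, a ring atom bonded to N8 and C9 on the right.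

Lower means more negative or less positive, and a lower member is named only where the two differ by more than 1.0 kcal/mol; the four reaction energies are electronic energies, computed for the gas phase; structures are not part of the comparison: reactants and products are those optimised at B3LYP-D3(BJ)/def2-SVP for both levels; right-hand side less left-hand side, taken between the separate, relaxed molecules of the two sides: that is either member's reaction energy.

The reaction energies at B3LYP-D3(BJ)/def2-SVP are -50.3 kcal/mol (the methyl member) and -45.1 kcal/mol (the vinyl member); the two differ by 5.2 kcal/mol, with the methyl member the lower.

Taken at B3LYP-D3(BJ)/def2-TZVP, the reaction energy is -42.4 kcal/mol in the methyl member's case and -37.7 kcal/mol in the vinyl member's; the methyl member's reaction energy is the lower of the two, by 4.7 kcal/mol.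

Run the vinyl member's reaction forwards and the methyl member's backwards, on paper: the energy of that exchange is the vinyl member's reaction energy less the methyl member's.

Putting B3LYP-D3(BJ)/def2-TZVP in place of B3LYP-D3(BJ)/def2-SVP shifts the methyl member's reaction energy by +7.9 kcal/mol and the vinyl member's by +7.4 kcal/mol; the difference between the two changes by 0.5 kcal/mol, from +5.2 kcal/mol to +4.7 kcal/mol.

The count for this class covers 482 pairs built from 461 reactions: by size, reaction energies shift by 7.5 kcal/mol in the median and differences change by 0.6 kcal/mol; eight in ten differences change by no more than 1.1 kcal/mol; ranking is possible at B3LYP-D3(BJ)/def2-SVP for 315 pairs: at B3LYP-D3(BJ)/def2-TZVP the ranking comes out the same in 285, opposite in none, too close to call in 30; this pair was itself counted for the class.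

Given a further pair from this class, the difference at B3LYP-D3(BJ)/def2-TZVP can be put equal to the one at B3LYP-D3(BJ)/def2-SVP, a rule that is off by 1.1 kcal/mol or less eight times out of ten; of the 315 ranked pairs the ranking survives in 285; one reaction energy alone shifts by 7.5 kcal/mol in the median, at least double the 0.6 kcal/mol of a difference; the counts compare one setting with the other and give no verdict on either level.

Carried over unchanged, this pair's difference would be off by 0.5 kcal/mol, within the 1.1 kcal/mol allowed; at B3LYP-D3(BJ)/def2-SVP as at B3LYP-D3(BJ)/def2-TZVP, the lower reaction energy belongs to the methyl member.

How often such an estimate holds was counted on some computed cases of the class; for further cases it may hold less often.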